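In the step `C/[N:3]=[CH:5]/[O:2][C:7](=O)c1ccc(C(F)(F)F)cc1>>C[N:3]([CH:5]=[O:2])[C:7](=O)c1ccc(C(F)(F)F)cc1`, N3 carries a methyl group, C5 carries a hydrogen, and C7 is a carbonyl carbon bonded to a benzene ring, with a trifluoromethyl group para to the ring carbon that holds C7. As drawn, from left to right, this step is a Mumm rearrangement.

The reactant, `C/[N:3]=[CH:5]/[O:2][C:7](=O)c1ccc(C(F)(F)F)cc1`, is an isoimide. Its C5 is an imine carbon, doubly bonded to N3 and singly bonded to O2, and O2 is singly bonded to the carbonyl carbon C7. This oxygen links the imine carbon to the acyl group, and the only neighbours of N3 are C5 and the methyl carbon. The product, `C[N:3]([CH:5]=[O:2])[C:7](=O)c1ccc(C(F)(F)F)cc1`, is an imide in which N3 has three carbon neighbours: the methyl carbon, C5 and C7. Its C5 is a formyl carbon, bonded to a hydrogen, doubly to O2 and singly to N3. Its C7 is the carbonyl carbon of an aroyl group on N3.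

Setting the two sides against each other gives the changes at the reacting atoms. N3-C7 is the new bond, and O2-C7 is lost. C7 passes from O2 to N3, the two atoms that flank C5 on each side of the step. C5-O2 rises to a double bond, and C5-N3 drops to a single bond. The reactant has one carbonyl group, at C7, and the product has two, at C5 and C7, each bonded to N3.

Each reaction energy is taken between the reactant and the product, each at its lowest located minimum; the comparison is of electronic energies in the gas phase; one set of geometries, optimised at B3LYP-D3(BJ)/def2-SVP, serves both levels. From B3LYP/def2-SVP to B3LYP-D3(BJ)/def2-SVP this step's reaction energy goes from -16.6 kcal/mol to -19.2 kcal/mol; the shift is -2.6 kcal/mol. Over 147 counted steps of this class, the median shift is -2.5 kcal/mol, with eight of ten between -3.3 kcal/mol and -1.1 kcal/mol; this step is among those counted and lies inside that span. Given a further step of the class, the estimate of the reaction energy at B3LYP-D3(BJ)/def2-SVP is the value at B3LYP/def2-SVP less 2.5 kcal/mol, usually to within 1.4 kcal/mol, as far as that span reaches from the median; it is the shift's spread that the margin measures: how near either level comes to the true value is another matter. Worked on this step, -16.6 kcal/mol less 2.5 kcal/mol makes -19.1 kcal/mol, where B3LYP-D3(BJ)/def2-SVP gives -19.2 kcal/mol; the two values lie 0.1 kcal/mol apart, inside the margin.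

How often such an estimate holds was counted on some computed cases of the class; for further cases it may hold less often.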